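A: What is the barrier of this step, when one saddle point can be quoted as several different numbers?

B: Begin with the structures: `n1cnc2n(Cc3ccccc3)[c:3](nc2c1N)[O-:1].[CH3:5][Br:7]>>n1c2n([c:3](nc2c(nc1)N)[O:1][CH3:5])Cc1ccccc1.[Br-:7]`. O1 carries the negative charge and sits on C3, a ring carbon between two ring nitrogens, and one of those nitrogens bears the benzyl group. C5 is a methyl carbon, and its only other neighbour besides the three hydrogens is Br7. What happens here is a substitution of halide by an aryloxide. In the product, O1-C5 is a new bond, C5-Br7 is lost, and Br7 stands alone as bromide.

Three things are open. How high is the saddle point? What happens to that height when the kind of energy changes? And what happens when the zero changes?

Now an energy is needed: gas-phase electronic energy is meant, measured from the separated molecules, where nothing else is named. The origin of energies and geometries is OrbMol v2 (a neural network potential). On that convention this step has a barrier of 5.4 kcal/mol in electronic energy above the isolated molecules. The path was traced from a single initial conformer.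

Next comes the kind of energy. The treatment of low modes after Grimme gives each vibration an entropy between that of a harmonic oscillator and that of a free rotor, closer to the rotor the softer the vibration, while zero-point energy and enthalpy stay harmonic. In free energy (1 atm, 298 K, Grimme's treatment of low modes), the barrier from the separated molecules is 11.3 kcal/mol higher than in electronic energy. The step then carries a barrier of 16.7 kcal/mol in free energy above the separate molecules.

Last comes the zero. Two molecules allow two zeros: the partners held apart, or the partners bound in the minimum they form. Take the second of these, and this step has a barrier of 15.8 kcal/mol in electronic energy above the complex of both partners. The electronic barrier is 10.4 kcal/mol higher from the complex of the two partners than from the separated molecules. The free-energy counterpart is a barrier of 16.6 kcal/mol in free energy above the complex of both partners. The potential imitates ωB97M-V/def2-TZVPD.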